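The reaction `CC(=O)[CH:9]=[N+:3]=[N-:2].C/[CH:1]=[CH:8]/[N+](=O)[O-]>>CC(=O)[C@@H:9]1[N:3]=[N:2][C@@H:8]([N+](=O)[O-])[C@@H:1]1C` has two new bonds to make in the same step, C9-C1 and N2-C8, and no bond that breaks outright as drawn. On the left side, C9 is the carbon of the diazo unit: it carries one hydrogen and the acetyl group, and a double bond joins it to N3, which a second double bond joins to the terminal N2. N3 is drawn with a formal positive charge and N2 with a formal negative charge. The other reactant has one carbon-carbon double bond, C1-C8, with a methyl group on C1, a nitro group on C8, and these two groups drawn trans across it. C1 and C8 each carry one hydrogen as well. The labels fix the pairing: C9 bonds to the methyl-bearing C1, and N2 bonds to the nitro-bearing C8. The product is therefore a five-membered ring that runs C9, N3, N2, C8, C1 and back to C9. Nothing leaves: every atom of the two reactants appears in the product. C9-N3 drops to a single bond, and C1-C8 drops to a single bond. N3-N2 is drawn as a double bond on both sides of the arrow, and in the product neither of these two nitrogens bears a formal charge. The acetyl group stands on C9 next to N3, the nitro group on C8 next to N2, and the methyl group on C1 between C9 and C8. Each of these three ring carbons has four single bonds in the product and is drawn as a stereocentre. The step passes through one saddle point, where the reacting atoms form a ring of five atoms and the acetyl carbonyl group is s-trans to the reacting C9-N3 double bond. How high is that saddle point?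

No structure was relaxed in a solvent: each number there rests on single points at the gas-phase geometries and is set against the gas phase; energies are electronic, at B3LYP-D3(BJ)/def2-SVP, the barrier counted from the complex of the two partners; 0.5 kcal/mol or less counts as about the same. The calculation gives a barrier of 21.1 kcal/mol in the gas phase. In acetonitrile the conductor-like model lowers the barrier by 2.1 kcal/mol and SMD lowers it by 2.5 kcal/mol. In toluene the conductor-like model lowers the barrier by 1.0 kcal/mol and SMD lowers it by 1.3 kcal/mol. Of the two solvents in the conductor-like model, acetonitrile gives the lower barrier, by 1.1 kcal/mol. By charge is meant the IAO charge. The labelled atoms are C9, N3 and N2 of the diazo unit and C1 and C8 of the carbon-carbon double bond, and at them C9-C1 and N2-C8 form, C9-N3 drops to a single bond and C1-C8 drops to a single bond. At the transition state the labelled atoms bear 0.19 e less charge, signs aside, than at the reactant end of the path. In every 100 steps computed alike whose labelled atoms bear over 0.10 e less charge, signs aside, at the transition state, acetonitrile in the conductor-like model lowers the barrier in 31, raises it in 32 and leaves it about the same in 37: this step belongs to the 31 with the lower barrier; in SMD acetonitrile lowers this step's barrier.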